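Reading the drawing for later: `COC(OC)[C@H:4]([CH:3]=[CH2:9])[O:7][C:1](C(Cl)(Cl)Cl)=[NH:5]>>COC(OC)/[CH:4]=[CH:3]/[CH2:9][NH:5][C:1](C(Cl)(Cl)Cl)=[O:7]`. On the left, C4 is a stereocentre with one hydrogen, and it also carries O7, the vinyl group C3 and C9, and a carbon with two methoxy groups and one hydrogen. C9 is the terminal methylene of that vinyl group. O7 links C4 to C1, and C1 bears a trichloromethyl group and a double bond to N5, which carries one hydrogen.

The step drawn here, read from left to right, is a [3,3]-sigmatropic rearrangement of an allylic imidate to an amide (the Overman type).

The reacting chain runs N5, C1, O7, C4, C3, C9, with N5 and C9 as its two ends. The drawing has one bond forming and one breaking: N5-C9 forms and O7-C4 breaks. C1-O7 rises to a double bond and N5-C1 drops to a single bond. C3-C9 drops to a single bond and C4-C3 rises to a double bond. At the saddle point those six atoms form a ring, a chair.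

New in the product: an amide whose nitrogen N5 bears C9, C1 and its hydrogen, with C1 now a carbonyl carbon, and a double bond between C3 and C4, drawn trans. C4 is no longer a stereocentre, and C9 is now a methylene between C3 and N5.

The two barriers are taken from the reactant at its lowest located minimum; one level serves throughout, B3LYP-D3(BJ)/def2-SVP in the gas phase, for geometries and harmonic frequencies too; in this class one molecule passes through the saddle point. The energy that vibrations keep at absolute zero, the zero-point energy, differs between starting point and saddle point: that difference is added to the electronic barrier. For this step the calculation gives 31.1 kcal/mol in electronic energy and 29.9 kcal/mol with zero-point energy: its correction is -1.2 kcal/mol. 226 steps counted for the class: a median correction of -1.2 kcal/mol, four in five between -1.7 kcal/mol and -0.9 kcal/mol; this step's correction lies inside that range. For a further step of the class: its electronic barrier less 1.2 kcal/mol, margin 0.5 kcal/mol: enough in at least four of five counted steps. Checked on this step itself: 29.9 kcal/mol from the rule, 29.9 kcal/mol from the calculation, a distance of 0.0 kcal/mol, inside the margin.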